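I read the drawing before anything else: `C/[C:5](=[C:3](\O)[CH:7]=[CH2:1])[NH:4]O>>C[C:5](/[C:3](O)=[CH:7]/[CH3:1])=[N:4]\O`. C5 carries a methyl group and N4. N4 carries a hydroxyl group and H4. C3, the neighbour of C5, carries a second hydroxyl group. C3 is also joined to C7, and C7 is double-bonded to C1, a methylene end. So the reactant is a chain of N4, C5, C3, C7 and C1, with H4 at its nitrogen end. In the drawn product the former H4 sits on C1, and C1 is now a methyl group. Both hydroxyl groups and the methyl group on C5 stay on their atoms.

Now I commit to the list of bonds. C1-H4 forms. N4-H4 breaks. N4-C5 rises to a double bond. C3-C5 drops to a single bond. C3-C7 rises to a double bond. C7-C1 drops to a single bond. That is one bond formed and one broken, and four bonds change their order. At the transition state H4, N4, C5, C3, C7 and C1 make a ring of six atoms.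

I take up the forecaster's reasoning next, one step at a time. From these structures the forecaster reasoned that the atoms would form a cyclic array and that the shift would run as a single concerted event with no intermediate. The forecaster thought that hydrogen shifts of this kind would need a good deal of energy in hydrocarbons. The forecaster expected this step to be clearly downhill, with the nitrogen's electron density resting better in the new carbon-nitrogen double bond. It reasoned that a nitrogen-hydrogen bond would be weaker than a carbon-hydrogen bond and that this driving force should pull the barrier down. The forecaster concluded that the saddle would lie early, because a downhill step should have a transition state that looks like the reactant. It expected N4-H4 to be stretched already while C1-H4 would still be long, so the breaking bond should lead the forming one.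

Now I turn to the calculation, and I fix the ground rules. What follows is electronic energy at B3LYP-D3(BJ)/def2-SVP in the gas phase wherever nothing else is named, with each barrier counted from the minimum at the reactant end of the path. Bond orders are Wiberg bond orders in the IAO basis.

I walk along the path from the reactant end. The two bonds to watch are C1-H4 and N4-H4, the two that H4 trades between. Where do they stand near the start of the stretch? 3% into the stretch of the path in which the bonds change, the electronic energy at B3LYP-D3(BJ)/def2-SVP in the gas phase stands at 32.2 kcal/mol above the minimum at the reactant end of the path; C1-H4 is 1.95 Å long (bond order 0.05), N4-H4 is 1.04 Å long (0.83). I note those two lengths and move on.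

Where is the saddle on that stretch? The transition state lies at 32% of the stretch of the path in which the bonds change. The blind forecast that the transition state would be early does not hold: judged by how far the bond changes have come, the transition state is central.

How high is the saddle? The calculation gives a barrier of 53.4 kcal/mol in electronic energy above the minimum at the reactant end of the path at B3LYP-D3(BJ)/def2-SVP in the gas phase. Beside it stands a barrier of 58.9 kcal/mol in electronic energy above the minimum at the reactant end of the path at ωB97M-V/def2-TZVP//B3LYP-D3(BJ)/def2-SVP in the gas phase. On the height, the blind forecast of 28.0 kcal/mol for the barrier in electronic energy above the minimum at the reactant end of the path at B3LYP-D3(BJ)/def2-SVP in the gas phase came out 25.4 kcal/mol too low.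

Then I walk on past the saddle. I look once more at C1-H4 and N4-H4. 73% into the stretch of the path in which the bonds change, the electronic energy at B3LYP-D3(BJ)/def2-SVP in the gas phase stands at 37.1 kcal/mol above the minimum at the reactant end of the path; C1-H4 is 1.11 Å long (bond order 0.86), N4-H4 is 2.06 Å long (0.06). At 73% of that stretch the path is not yet at its end: the energy there lies 54.2 kcal/mol above the minimum at the product end of the path. The step carries a -17.1 kcal/mol reaction energy in electronic energy between the minima at the two ends of the path at B3LYP-D3(BJ)/def2-SVP in the gas phase.

Do the two bonds to H4 change one after the other? N4-H4 is half changed at 30% of the stretch of the path in which the bonds change, and C1-H4 is half changed at 34% of that stretch. For the sequence, the blind forecast that N4-H4 would change before C1-H4 along the path does not hold: along the path N4-H4 and C1-H4 change together. And the shape of the whole path? The forecast that the path would run in one stage holds: along the path the bonds change in one stage.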